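`C[Si](C)(C)[C:8]1=[C:1](Cl)[CH2:6][N:3]=[N:9][CH2:2]1>>C[Si](C)(C)[C:8]([C:1](Cl)=[CH2:6])=[CH2:2].[N:3]#[N:9]`

`FC(F)(F)O[C:8]1=[C:1](Cl)[CH2:6][N:3]=[N:9][CH2:2]1>>FC(F)(F)O[C:8]([C:1](Cl)=[CH2:6])=[CH2:2].[N:3]#[N:9]`

Read from left to right, both reactions drawn here are of one class: each is a retro-Diels-Alder loss of dinitrogen from a 3,6-dihydropyridazine to a diene.

One change separates the two drawings: the group on C8. The trimethylsilyl member carries trimethylsilyl there, attached through silicon; the trifluoromethoxy member carries trifluoromethoxy, attached through oxygen. Everything else in the drawings is shared. Each reactant is a six-membered ring, running C8, C1, C6, N3, N9, C2 and back to C8. The ring has two double bonds, C1-C8 and N9-N3, and chlorine sits on C1. C6 and C2 are the two ring methylene carbons, each bonded to one nitrogen. Two bonds break: C6-N3 and C2-N9. No bond forms between atoms that start out unbonded. Drawn bond orders change as well: C6-C1 rises to a double bond, C8-C2 rises to a double bond, C1-C8 drops to a single bond, and N9-N3 becomes a triple bond. The varied group is on neither breaking bond. C8 is bonded directly to C2, which loses its bond to N9, putting the group next to a carbon that loses a bond. C6 is further off, reached from C8 through C1. The products are dinitrogen, from N3 and N9, and an open-chain diene with methylene ends C2 and C6, chlorine on C1 and the varied group on C8.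

Either member's barrier starts from the reactant at its lowest located minimum; each structure is the one optimised at B3LYP-D3(BJ)/def2-SVP, whatever the level of its energy; which barrier is the lower is said only for gaps over 1.0 kcal/mol; the numbers compared are electronic energies in the gas phase.

For the trimethylsilyl member the barrier at M06-2X/def2-TZVP is 12.7 kcal/mol, for the trifluoromethoxy member it is 11.7 kcal/mol: the two lie 1.0 kcal/mol apart, too close to call.

At ωB97M-V/def2-TZVP, the trimethylsilyl member has a barrier of 13.7 kcal/mol and the trifluoromethoxy member one of 12.6 kcal/mol; between the two lies a gap of 1.1 kcal/mol, the trifluoromethoxy member being the lower.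

Set against M06-2X/def2-TZVP, ωB97M-V/def2-TZVP moves the trimethylsilyl member's barrier by +1.0 kcal/mol and the trifluoromethoxy member's by +0.9 kcal/mol; taken as the trifluoromethoxy member's barrier less the trimethylsilyl member's, the gap is -1.0 kcal/mol at M06-2X/def2-TZVP and -1.1 kcal/mol at ωB97M-V/def2-TZVP, a move of 0.1 kcal/mol.

Taking the counted pairs of the class together, 315 pairs of 253 reactions, a single barrier moves by a median of 1.1 kcal/mol, the gap of a pair by a median of 0.2 kcal/mol, signs left aside; eight of ten gaps keep within 0.3 kcal/mol; where the gap is called at M06-2X/def2-TZVP, in 146 pairs, the order holds at ωB97M-V/def2-TZVP in 133, turns in none and is too close to call in 13; this pair is one of those counted.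

Should a further pair of this class come up, what the gap is at M06-2X/def2-TZVP serves as the estimate at ωB97M-V/def2-TZVP, and 0.3 kcal/mol is what eight of ten keep within; the barriers themselves move at least twice as far: 1.1 kcal/mol in the median against 0.2 kcal/mol; the 0.3 kcal/mol comes from the spread of the gaps' moves and holds nothing of the error of either level.

Here the gap moves by 0.1 kcal/mol and so lies within the 0.3 kcal/mol that eight of ten keep; and an order that cannot be called at M06-2X/def2-TZVP is called at ωB97M-V/def2-TZVP: the lower barrier is the trifluoromethoxy member's.

How often such an estimate holds was counted on some computed cases of the class; for further cases it may hold less often.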